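`CC(C)(C)[C@@H:6]1[O:1][C:4](=O)[C:5]1(C)C`

A: The bonds at stake are C5-C6, O1-C4, C5-C4 and C6-O1, all four in the ring of `CC(C)(C)[C@@H:6]1[O:1][C:4](=O)[C:5]1(C)C>>CC(C)(C)[CH:6]=[O:1].C[C:5](C)=[C:4]=O`. C5-C6 and O1-C4 break. C5-C4 rises to a double bond. C6-O1 rises to a double bond.

B: What stands on the ring atoms?

A: C5 carries two methyl groups, C6 carries a tert-butyl group and C4 carries the second oxygen. C6 stays bonded to O1 and ends up in `CC(C)(C)C=O`. C4 stays bonded to C5 and ends up in `CC(C)=C=O`.

B: The step drawn here, read from left to right, is a [2+2] cycloreversion of a beta-lactone to a ketene and a carbonyl compound.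

A: The saddle point and the minima on both sides were optimised at B3LYP-D3(BJ)/def2-SVP. Every other level here is a single point on those geometries.

B: How high is the saddle point above the reactant at that level? How far does the number differ at the other three, and which way does each shift go?

A: Begin with the convention for the energies. What follows is electronic energy at B3LYP-D3(BJ)/def2-SVP in the gas phase wherever nothing else is named, with each barrier counted from the reactant at its lowest located minimum.

B: Take the other basis set on the same functional.

A: In electronic energy in the gas phase, the change from B3LYP-D3(BJ)/def2-SVP to B3LYP-D3(BJ)/def2-TZVP//B3LYP-D3(BJ)/def2-SVP lowers the barrier, counted from the reactant at its lowest located minimum, by 3.0 kcal/mol.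

B: And the two levels with the other functional?

A: For the first of them, in electronic energy in the gas phase, the change from B3LYP-D3(BJ)/def2-SVP to M06-2X/6-311+G(d,p)//B3LYP-D3(BJ)/def2-SVP raises the barrier, counted from the reactant at its lowest located minimum, by 3.5 kcal/mol. For the second, in electronic energy in the gas phase, the change from B3LYP-D3(BJ)/def2-SVP to M06-2X/6-31G(d)//B3LYP-D3(BJ)/def2-SVP raises the barrier, counted from the reactant at its lowest located minimum, by 5.3 kcal/mol.

B: Those are the shifts. What are the barriers themselves, in the same order of levels?

A: With the saddle point and the minima on both sides kept as optimised at B3LYP-D3(BJ)/def2-SVP, the barrier in electronic energy above the reactant at its lowest located minimum in the gas phase comes to 55.2 kcal/mol at B3LYP-D3(BJ)/def2-SVP, 52.3 kcal/mol at B3LYP-D3(BJ)/def2-TZVP, 58.7 kcal/mol at M06-2X/6-311+G(d,p) and 60.6 kcal/mol at M06-2X/6-31G(d).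

B: One question remains, on the two ends of the step: the ring `CC(C)(C)[C@@H]1OC(=O)C1(C)C` on one side, the two molecules apart on the other. What separates them, in the same order?

A: The calculation gives a reaction energy of 31.4 kcal/mol in electronic energy between the separate, relaxed molecules of the two sides at B3LYP-D3(BJ)/def2-SVP in the gas phase.

B: Next?

A: Next stands a reaction energy of 25.3 kcal/mol in electronic energy between the separate, relaxed molecules of the two sides at B3LYP-D3(BJ)/def2-TZVP//B3LYP-D3(BJ)/def2-SVP in the gas phase.

B: And the remaining two?

A: Then comes a reaction energy of 31.6 kcal/mol in electronic energy between the separate, relaxed molecules of the two sides at M06-2X/6-311+G(d,p)//B3LYP-D3(BJ)/def2-SVP in the gas phase, and last a reaction energy of 36.2 kcal/mol in electronic energy between the separate, relaxed molecules of the two sides at M06-2X/6-31G(d)//B3LYP-D3(BJ)/def2-SVP in the gas phase.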